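`CC[C:6]1=[CH:5][C:4](=O)[C@H:8]1Cl`

Chlorine and one hydrogen sit on C8, the stereogenic carbon of `CC[C:6]1=[CH:5][C:4](=O)[C@H:8]1Cl`. Its neighbour C6 carries an ethyl group and is doubly bonded to C5, which carries one hydrogen. C5 is joined to C4, the carbonyl carbon, and C4 is bonded to C8 as well, which completes the ring. The chlorine-bearing carbon therefore stands next to the carbonyl carbon on one side and next to the ethyl-bearing carbon on the other. The molecule as a whole is a ketone whose four-membered ring holds one carbon-carbon double bond.

In this step the ring opens: C4-C8 breaks, C4-C5 rises to a double bond, C6-C8 rises to a double bond, and C5-C6 drops to a single bond. Of the bonds that change, this is the one that breaks, and none forms between atoms that were apart in the reactant. No atom enters or leaves, so reactant and product are isomers.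

The product, `CC/[C:6]([CH:5]=[C:4]=O)=[CH:8]/Cl`, is an open-chain ketene that also carries a carbon-carbon double bond. The oxygen stays on C4, which is now the central carbon of the ketene unit. C5 keeps its hydrogen and links that unit to C6. C6 keeps the ethyl group, and C8 keeps both its chlorine and its hydrogen, now as the outer carbon of the new double bond. The stereogenic carbon of the reactant is gone, and the product has a stereogenic double bond in its place. As drawn, the chlorine stands cis to C5 and trans to the ethyl group across that bond.

A card of this reaction's class is counted over 35 reactions that we have computed ourselves, each with a path that joins its two ends; each is, as drawn, an electrocyclic ring opening of a cyclobutenone to a vinylketene; all of them are computed here along the path that forms the new stereogenic double bond in the (Z) form, start from a cyclobutenone with a group at position 4, and have an alkyl group as their varied group. Energies are electronic energies at ωB97M-V/def2-TZVP//B3LYP-D3(BJ)/def2-SVP in the gas phase; a barrier counts from the minimum at the reactant end of the path. On the card the middle eight tenths of the barriers run from 25.5 kcal/mol to 37.3 kcal/mol, around a median of 31.8 kcal/mol. With each member left out in turn, the median of the others misses its barrier by 3.9 kcal/mol on the mean and comes within two kcal/mol for 34% of them. This reaction's own estimate, made without it, is 31.6 kcal/mol. Computed for this reaction itself, the barrier is 36.2 kcal/mol. Against the card's middle eight tenths this barrier lies inside the span. The estimate is 4.6 kcal/mol too low; this miss is larger than the card's mean error, 3.9 kcal/mol. At the saddle point, C4-C8 measures 2.10 Å to 2.17 Å in eight of ten of the card's reactions, 2.12 Å by the card's estimate and 2.16 Å in the calculation. By how far its bonds have changed, this is a late transition state.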